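A carbonyl group and a diazo group stand side by side in the reactant of the step `O=[C:2]([CH:5]=[N+:6]=[N-:7])[CH2:3]COC(F)(F)F>>[N:7]#[N:6].O=[C:2]=[CH:5][CH2:3]COC(F)(F)F`. As drawn, from left to right, this step is a Wolff rearrangement. The reactant `[N-:7]=[N+:6]=[CH:5][C:2](=O)[CH2:3]COC(F)(F)F` is an open-chain diazo ketone with no ring. Its carbonyl carbon C2 bears the oxygen atom and has two carbon neighbours, C5 and C3. C5 carries one hydrogen and the diazo unit: it is doubly bonded to N6, which has a formal positive charge, and N6 is doubly bonded to the terminal atom N7, which has a formal negative charge. C3 is a methylene carbon and keeps its two hydrogens throughout the step. Beyond C3 the chain runs through a second methylene group and an ether oxygen to a trifluoromethyl group, and this part of the molecule stays unaltered. Five bonds change. C5-N6 breaks, and the two nitrogen atoms leave as the neutral molecule `[N:7]#[N:6]`, in which N6-N7 rises to a triple bond. C3-C2 breaks and the new bond C3-C5 forms, which moves the chain, by its methylene end, from the carbonyl carbon onto the former diazo carbon. C2-C5 rises to a double bond. The product `O=[C:2]=[CH:5][CH2:3]COC(F)(F)F` is a ketene: C2 now bears the oxygen and C5, with a double bond to each, and C5 bears its hydrogen and C3. Both products are neutral and carry no formal charges. Counted from the reactant at its lowest located minimum: electronic energies, gas phase, geometries from B3LYP-D3(BJ)/def2-SVP throughout. From M06-2X/def2-TZVP to ωB97M-V/def2-TZVP this step's barrier goes from 38.8 kcal/mol to 34.7 kcal/mol: by -4.1 kcal/mol. For that change the class's median is -4.0 kcal/mol over 101 steps computed alike; eight of ten lie between -4.3 kcal/mol and -3.7 kcal/mol; this step lies inside that span. Add the class's median to a barrier at M06-2X/def2-TZVP: in eight of ten or more of these steps the sum lay within 0.3 kcal/mol of the barrier at ωB97M-V/def2-TZVP; on a next step of the class allow for as much. This step's own sum, 34.8 kcal/mol, misses its barrier at ωB97M-V/def2-TZVP by 0.1 kcal/mol: within the allowance; with nothing added the two barriers lie 4.1 kcal/mol apart; this step is one of the 101 steps counted.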